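`C[C:10]([CH3:7])=[CH:4][C-:9](C)[N+:1]#[C:2]c1ccc(C#N)cc1`

The reactant carries a para-cyanophenyl group on the nitrile carbon C2 and two methyl groups on the vinyl carbon C10, one of which is C7 with its three hydrogens, H7 among them: `C[C:10]([CH3:7])=[CH:4][C-:9](C)[N+:1]#[C:2]c1ccc(C#N)cc1>>C[C:10](=[CH2:7])/[CH:4]=[C:9](C)\[N:1]=[CH:2]\c1ccc(C#N)cc1`. The step drawn here, read from left to right, is a [1,6] shift of hydrogen from a methyl group, cis to the dipole on the far carbon of the vinyl group, to the nitrile carbon of a C-vinyl nitrile ylide, giving a 2-azatriene. In the reactant, C10 is joined by a double bond to C4, which bears one hydrogen and no other substituent. C4 is joined by a single bond to C9, the carbon with the formal negative charge, and C9 bears a methyl group of its own beside N1. N1 carries the formal positive charge and is joined to C2 by a triple bond, so C2 bears no hydrogen and has the aryl ring as its one other neighbour. The H7-C7 bond breaks and the H7-C2 bond forms, and H7 passes from the methyl carbon to the nitrile carbon across the chain C7, C10, C4, C9, N1, C2. C7-C10 rises to a double bond, C10-C4 drops to a single bond and C4-C9 rises to a double bond. In the product, C7 is a terminal methylene carbon with two hydrogens left, C2 bears the former H7 and the aryl ring and is doubly bonded to N1, and neither C9 nor N1 carries a formal charge. Geometries from B3LYP-D3(BJ)/def2-SVP; on them electronic energies in the gas phase, barriers from the reactant at its lowest located minimum. -1.2 kcal/mol: by so much this step's barrier moves from B3LYP/def2-SVP, 11.3 kcal/mol, to B3LYP-D3(BJ)/def2-SVP, 10.1 kcal/mol. Its class, 166 steps computed alike, has a median of -1.9 kcal/mol for that change, with eight of ten from -3.2 kcal/mol to -0.7 kcal/mol: this step lies inside that span. For a next step computed alike, put the B3LYP-D3(BJ)/def2-SVP barrier at the B3LYP/def2-SVP barrier plus the class's median, allowance 1.3 kcal/mol: for eight of ten or more of the counted steps the allowance was enough. With no median added, this step's two barriers, 11.3 kcal/mol and 10.1 kcal/mol, are 1.2 kcal/mol apart; once the median is added the distance is 0.7 kcal/mol (the sum: 9.4 kcal/mol): within the allowance. This step belongs to the 166 steps counted.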